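Notes to self on this step. In `C[C:3](=[O:5])/[CH:9]=[CH:8]/C(F)(F)F` the trifluoromethyl group stands on C8, and C9 links C8 to the carbonyl carbon C3, which carries a methyl group and the oxygen O5. In `C1C[CH:4]=[CH:7]O1` a double bond joins C4 and C7 inside a five-membered ring; C7 carries the ring oxygen and C4 carries a ring methylene. The whole step as drawn: `C[C:3](=[O:5])/[CH:9]=[CH:8]/C(F)(F)F.C1C[CH:4]=[CH:7]O1>>C[C:3]1=[CH:9][C@H:8](C(F)(F)F)[C@@H:4]2CCO[C@@H:7]2[O:5]1`. The step drawn here, read from left to right, is a hetero-Diels-Alder reaction of a heterodiene with an alkene. Reading across, C8-C4 and O5-C7 are the new bonds. C4-C7, C8-C9 and C3-O5 each drop to a single bond, and C9-C3 rises to a double bond. The product holds a new six-membered ring fused to the five-membered one.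

From these structures the forecaster reasoned that the ring oxygen would polarize C4-C7 and leave C7 partly positive. It thought that the trifluoromethyl group would make C8 strongly electrophilic. C4 should then attack C8, and O5 should close onto C7. The forecaster expected the trifluoromethyl group and the ring oxygen to stabilize the charge separation, so that the climb should be eased. On the energy of the whole step, the forecaster reasoned that two pi bonds would be traded for two sigma bonds, one of them a strong carbon-oxygen bond. The fused rings should cost something, and the conjugation of the starting carbonyl compound would be lost. The forecaster also thought the acetal-type product would gain some stabilization.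

Now the numbers. For everything below, unless something else is named, barriers are counted from the separated molecules and given in electronic energy, in the gas phase, at ωB97M-V/def2-TZVP//B3LYP-D3(BJ)/def2-SVP. The calculation finds a barrier of 16.7 kcal/mol above the separated molecules, in electronic energy at ωB97M-V/def2-TZVP//B3LYP-D3(BJ)/def2-SVP in the gas phase. Concerning that height, the blind forecast of 14.0 kcal/mol for the barrier in electronic energy above the separated molecules at ωB97M-V/def2-TZVP//B3LYP-D3(BJ)/def2-SVP in the gas phase lies 2.7 kcal/mol under the calculated value.

Same saddle point, other zero: the path also shows a barrier of 23.7 kcal/mol above the complex of the two partners, in electronic energy at ωB97M-V/def2-TZVP//B3LYP-D3(BJ)/def2-SVP in the gas phase. The distance between the two zeros can be read at the geometry's own level too. Counted from the complex of the two partners the barrier in electronic energy at B3LYP-D3(BJ)/def2-SVP in the gas phase is 10.1 kcal/mol higher than counted from the separated molecules. One caution: in a basis of this size each partner borrows the other's basis functions once the two are close, which lowers the complex and the transition state by a few kcal/mol against the separated molecules (basis-set superposition).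

Now the method, with nothing moved in the structures. Keeping the structures of the saddle point and of the minima on both sides as B3LYP-D3(BJ)/def2-SVP gave them, the barrier in electronic energy above the separated molecules in the gas phase is 8.4 kcal/mol at B3LYP-D3(BJ)/def2-SVP, 17.9 kcal/mol at B3LYP/6-31G(d), 11.9 kcal/mol at PBE0-D3(BJ)/def2-TZVP, 12.2 kcal/mol at ωB97X-D/def2-SVP and 16.7 kcal/mol at ωB97M-V/def2-TZVP. Taking the shifts one at a time, in electronic energy in the gas phase, the change from B3LYP-D3(BJ)/def2-SVP to B3LYP/6-31G(d)//B3LYP-D3(BJ)/def2-SVP raises the barrier, counted from the separated molecules, by 9.5 kcal/mol. Next, in electronic energy in the gas phase, the change from B3LYP-D3(BJ)/def2-SVP to PBE0-D3(BJ)/def2-TZVP//B3LYP-D3(BJ)/def2-SVP raises the barrier, counted from the separated molecules, by 3.5 kcal/mol. The third one: in electronic energy in the gas phase, the change from B3LYP-D3(BJ)/def2-SVP to ωB97X-D/def2-SVP//B3LYP-D3(BJ)/def2-SVP raises the barrier, counted from the separated molecules, by 3.8 kcal/mol.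

Solvent is the last thing to vary. One solvent, two continuum models: at B3LYP-D3(BJ)/def2-SVP, in electronic energy, a conductor-like polarizable continuum model of acetonitrile in place of the gas phase moves the barrier, counted from the separated molecules, by 0.8 kcal/mol: the two values count as about the same; at B3LYP-D3(BJ)/def2-SVP, in electronic energy, the SMD (solvation model based on density) continuum model of acetonitrile in place of the gas phase raises the barrier, counted from the separated molecules, by 1.3 kcal/mol. A second solvent, the same two kinds of model: at B3LYP-D3(BJ)/def2-SVP, in electronic energy, a conductor-like polarizable continuum model of toluene in place of the gas phase moves the barrier, counted from the separated molecules, by 0.5 kcal/mol: the two values count as about the same; at B3LYP-D3(BJ)/def2-SVP, in electronic energy, the SMD (solvation model based on density) continuum model of toluene in place of the gas phase raises the barrier, counted from the separated molecules, by 1.5 kcal/mol.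

Where the step leads comes at the end. The path closes on a -31.0 kcal/mol reaction energy between the minima at the two ends of the path, in electronic energy at ωB97M-V/def2-TZVP//B3LYP-D3(BJ)/def2-SVP in the gas phase. The same path shows a -28.6 kcal/mol reaction energy between the minima at the two ends of the path, in electronic energy at B3LYP-D3(BJ)/def2-SVP in the gas phase. The calculation also has a -38.0 kcal/mol reaction energy between the separate, relaxed molecules of the two sides, in electronic energy at ωB97M-V/def2-TZVP//B3LYP-D3(BJ)/def2-SVP in the gas phase. The blind forecast of -25.0 kcal/mol for the reaction energy in electronic energy between the separate, relaxed molecules of the two sides at ωB97M-V/def2-TZVP//B3LYP-D3(BJ)/def2-SVP in the gas phase lies 13.0 kcal/mol over the calculated value.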